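What does the barrier of this step come to, and what does its transition state look like?

Start with what the forecaster could see, and what it could not. It had the structures, the bonds that change, the level and the medium in front of it, and no number of the calculation. Here is the step as drawn: `CCC/[N:3]=[CH:5]/[C:7](C)=[C:1](C)[CH3:6]>>CCC[NH:3]/[CH:5]=[C:7](/C)[C:1](C)=[CH2:6]`.

Read the left side along its chain. H6 sits on C6, a methyl carbon bonded to C1. C1 is doubly bonded to C7, C7 is joined by a single bond to C5, and C5 is doubly bonded to N3, which also carries a propyl group. On the right side the former H6 stands on N3 and C6 is a methylene end. H6-C6 breaks and H6-N3 forms in the same step. Along the chain, C6-C1 rises to a double bond, C7-C5 rises to a double bond, C1-C7 drops to a single bond and C5-N3 drops to a single bond.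

The step drawn here, read from left to right, is a [1,5] sigmatropic shift of hydrogen from a methyl group, cis to the imine carbon and facing the lone pair of nitrogen, to the nitrogen of a 1-azadiene, giving a dienamine.

From these drawings the forecaster reasoned toward a height. It reasoned that breaking a carbon-hydrogen bond in a cyclic arrangement should be costly, with little charge stabilization to help. The forecaster argued that nitrogen as the acceptor should lower the barrier somewhat, because its lone pair and the polarity of the imine would allow partial charge along the forming bond. The forecaster concluded with a single figure for the barrier. For the geometry, the forecaster pictured the hydrogen roughly midway between carbon and nitrogen. It expected H6-N3 to be slightly shorter than H6-C6, because the equilibrium bond to nitrogen should be shorter. It expected a transition state lying centrally between reactant and product.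

Now to the energies. Here the level is PBE0-D3(BJ)/def2-TZVP//B3LYP-D3(BJ)/def2-SVP in the gas phase, energies are told in electronic energy and a barrier is measured from the minimum at the reactant end of the path, save where something else is named. The step as a whole carries a reaction energy of 0.9 kcal/mol in electronic energy between the minima at the two ends of the path at PBE0-D3(BJ)/def2-TZVP//B3LYP-D3(BJ)/def2-SVP in the gas phase. For the climb itself, with the saddle point and the minima on both sides kept as optimised at B3LYP-D3(BJ)/def2-SVP, the barrier in electronic energy above the minimum at the reactant end of the path in the gas phase comes to 24.1 kcal/mol at B3LYP-D3(BJ)/def2-SVP, 28.4 kcal/mol at ωB97M-V/def2-TZVP, 25.4 kcal/mol at ωB97X-D/def2-SVP, 27.2 kcal/mol at ωB97X-D/def2-TZVP and 23.7 kcal/mol at PBE0-D3(BJ)/def2-TZVP. The blind forecast of 32.0 kcal/mol for the barrier in electronic energy above the minimum at the reactant end of the path at PBE0-D3(BJ)/def2-TZVP//B3LYP-D3(BJ)/def2-SVP in the gas phase turned out 8.3 kcal/mol too high.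

The top of the climb is a saddle point with a single imaginary frequency of 1800i cm-1, and the path runs in one stage. On the nitrogen side the calculation has an H6-N3 distance of 1.33 Å at the transition state, set against an H6-N3 distance of 1.02 Å at the product end of the path. The blind forecast of 1.30 Å for H6-N3 at the transition state turned out 0.03 Å too short, which counts as a hit. The carbon side has an H6-C6 distance of 1.10 Å at the reactant end of the path, and then an H6-C6 distance of 1.39 Å at the transition state. The forecast of 1.40 Å for H6-C6 turned out 0.01 Å too long, which counts as a hit.

To say what the transition state looks like, one needs a measure of bonding. By bond order is meant the Wiberg bond order in the IAO basis, by charge the IAO charge, at B3LYP-D3(BJ)/def2-SVP. Along the chain the saddle point has a C6-C1 bond order of 1.32 at the transition state and a C7-C5 bond order of 1.33. The same chain also holds a C1-C7 bond order of 1.42 and a C5-N3 bond order of 1.53. For the moving atom, the computed charges are H6 with a charge of 0.15 e at the reactant end of the path and H6 with a charge of 0.21 e at the transition state. The hydrogen itself is held by an H6-N3 bond order of 0.44 and an H6-C6 bond order of 0.45. H6-N3 has made 49% of its change in bond order, and H6-C6 has made 53% of its change in bond order. On average the two forming and breaking bonds stand at 51% of their change in bond order. The blind forecast that the transition state would be central holds: the transition state is central.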